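Start with the groups in `CC(=O)[N:5]1[CH2:3][CH:1]=[C:9]1CC(C)C>>CC(=O)/[N:5]=[C:9](\CC(C)C)[CH:1]=[CH2:3]`. N5 carries the acetyl group, C9 carries an isobutyl chain, C1 has one hydrogen and C3 is a methylene. The ring on the left has four atoms, N5, C3, C1 and C9, with a double bond between C1 and C9. On the right the ring is gone, the acetyl group still sits on N5, the chain still sits on C9, and C3 is a methylene end on C1.

As drawn, from left to right, this step is a ring opening of N-acyl-2-azetines to N-acyl-1-azadienes.

Going through the bonds as drawn: N5-C3 breaks. N5-C9 rises to a double bond, C1-C3 rises to a double bond, and C9-C1 drops to a single bond. For what comes next, the bond orders are of Wiberg's kind, in the IAO basis and the charges are IAO charges, at B3LYP-D3(BJ)/def2-SVP.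

Questions for the saddle point. How long is N5-C3 there, and how far has it gone? Where do the other three bonds stand? Does N5, with its acetyl group, take up charge as the ring opens, or does C3?

The ring bond starts with an N5-C3 distance of 1.48 Å at the reactant end of the path, and the optimised saddle point has an N5-C3 distance of 2.05 Å at the transition state. That structure also has an N5-C3 bond order of 0.55. N5-C3 has made 47% of its change in bond order. The other three bonds there: an N5-C9 bond order of 1.33, a C1-C3 bond order of 1.34 and a C9-C1 bond order of 1.48. The saddle point is central, and the path has a single stage.

Now the two ends of the breaking bond. They start as N5 with a charge of -0.17 e at the reactant end of the path and C3 with a charge of -0.13 e. Then come N5 with a charge of -0.28 e at the transition state and C3 with a charge of -0.11 e.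

How high is the pass, and where does the step end? For energies, unless the sentence names something else, read every energy as free energy (harmonic, 1 atm) at ωB97M-V/def2-TZVP on geometries from B3LYP-D3(BJ)/def2-SVP in the gas phase and every barrier as measured from the reactant at its lowest located minimum. Getting over the saddle point costs a 38.9 kcal/mol barrier in free energy (harmonic, 1 atm) above the reactant at its lowest located minimum at ωB97M-V/def2-TZVP//B3LYP-D3(BJ)/def2-SVP in the gas phase. The open chain on the right closes the step with a -7.2 kcal/mol reaction energy in free energy (harmonic, 1 atm) between the reactant and the product, each at its lowest located minimum at ωB97M-V/def2-TZVP//B3LYP-D3(BJ)/def2-SVP in the gas phase.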